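In `COC(=O)C[C:5](CC(=O)OC)=[CH:7][CH2:2][N:4]=[N+:9]=[N-:6]>>COC(=O)C[C:5](CC(=O)OC)([CH:7]=[CH2:2])[N:6]=[N+:9]=[N-:4]` the bond to make is N6-C5 and the bond to break is N4-C2.

The step drawn here, read from left to right, is a [3,3]-sigmatropic shift of an allylic azide (Winstein rearrangement).

What stands on the left? A primary azide. The methylene carbon C2 holds the azide group through N4, and the chain runs on through N9, which carries the formal positive charge, to the terminal nitrogen N6, which carries the formal negative charge. C5 and C7 share the carbon-carbon double bond.

What stands on the right? A tertiary azide. C5 holds the azide group through N6, and N4 is now the terminal nitrogen with the formal negative charge. C7 and C2 make up a vinyl group on C5, with C2 as its terminal methylene.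

What becomes of the carbon-carbon double bond? C7-C5 drops to a single bond, and C2-C7 rises to a double bond.

What sits at the two carbons that exchange the azide group? C5 bears two arms, each a methylene joined to a methyl ester group, and no hydrogen on either side. C2 bears two hydrogens and no other substituent. Does the new bond create a stereocentre? C5 on the right is no stereocentre: its two arms are identical.

Both reaction energies are taken between the reactant and the product, each at its lowest located minimum, the reactant side's energy being taken off the product side's; in this class one molecule becomes another; a single level serves throughout, B3LYP-D3(BJ)/def2-SVP in the gas phase, for geometries and harmonic frequencies too. In electronic energy the reaction energy is 2.2 kcal/mol, with zero-point energy 1.3 kcal/mol: this step's correction comes to -0.9 kcal/mol. Every vibration keeps some energy even at absolute zero, its zero-point energy; as many molecules leave as entered, and what changes is how stiff the vibrations are. Class aside, over 14,077 computed steps in which one molecule becomes another, none larger than 26 non-hydrogen atoms, 0.0 kcal/mol is the median correction, and from -0.9 kcal/mol to +1.8 kcal/mol lie four in five; for a step whose class is not counted, that gives: the electronic reaction energy as it stands, margin 1.8 kcal/mol. Narrowed to this class (108 counted steps) the median correction is -0.5 kcal/mol and four in five fall between -0.9 kcal/mol and -0.3 kcal/mol; the step told here stands at the lower end of that range. The finer rule puts the reaction energy with zero-point energy of a further step of the class at its electronic reaction energy less 0.5 kcal/mol, margin 0.4 kcal/mol, that range's farthest reach from its median; the two margins come from how far the corrections scatter; the error of the level itself is in neither. Worked on this step, the rule by the count of molecules keeps 2.2 kcal/mol; computed: 1.3 kcal/mol; 0.9 kcal/mol apart, inside the count's margin of 1.8 kcal/mol. By the class's median, 2.2 kcal/mol less 0.5 kcal/mol, the estimate for this step is 1.7 kcal/mol: a gap of 0.4 kcal/mol to the computed 1.3 kcal/mol, inside the class's margin of 0.4 kcal/mol; the nearer estimate is the class's.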